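Study notes on one step, so I can find my way back to it later: `c1ccc([C:8]#[N+:7][S-:1])cc1.c1csc([C:4]#[CH:9])c1>>c1ccc(-[c:8]2[n:7][s:1][cH:9][c:4]2-c2cccs2)cc1`.

The forecaster reasoned that the nitrile sulfide was a reactive dipole with a small gap to alkynes, and it thought that this should keep the barrier in check.

As drawn, from left to right, this step is a 1,3-dipolar cycloaddition of a nitrile sulfide to an alkyne.

Partner A is `[S-:1][N+:7]#[C:8]c1ccccc1`, which bears S1, N7 and C8, and partner B is `[CH:9]#[C:4]c1cccs1`, which bears C4 and C9.

Reading the drawing: the product holds a five-membered ring with sulfur and nitrogen next to each other. Two bonds form, C8-C4 and S1-C9. The phenyl group stays on C8, the thienyl group stays on C4, and C9 keeps its hydrogen.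

The forecaster pictured the thienyl group as a good donor that would make C4 the more nucleophilic alkyne carbon, but that ranking is mistaken, since a π donor on C4 gives that role to the far carbon, C9. The forecaster reasoned that C8-C4 should be compact, near the usual forming distance for two carbons of that type. Sulfur was thought to be a soft, large end that bonded weakly at long range. The forecaster expected S1-C9 to be stretched by the radius of sulfur and by slow progress at that end. The forecaster concluded that the transition state would be early because both new bonds should still be long at the saddle and the dipole should have bent only a little.

Now to the calculation, and to what the saddle point looks like. The optimised structure is a true saddle point, with a single imaginary frequency of 388i cm-1. The path runs in one stage.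

How long are the two new contacts? At the carbon end, the structure has C8-C4 measuring 2.42 Å at the transition state. The forecast of 2.25 Å for C8-C4 came out 0.17 Å too short.

On the sulfur side, the same structure has S1-C9 measuring 2.49 Å. The forecast of 2.65 Å for S1-C9 came out 0.16 Å too long.

For scale, the finished ring has C8-C4 measuring 1.45 Å at the product end of the path and S1-C9 measuring 1.72 Å. The motion over the saddle is worth a note too: of the stretching of the two forming bonds in the imaginary mode, C8-C4 makes up 72%, and of the stretching of the two forming bonds in the imaginary mode, S1-C9 makes up 28%.

How far have the bonds come? The charges are IAO charges and the bond orders are of Wiberg's kind, in the IAO basis, at B3LYP-D3(BJ)/def2-SVP. The two new bonds stand at C8-C4 with a bond order of 0.20 at the transition state and S1-C9 with a bond order of 0.33. The two bonds drawn triple in the partners stand at C8-N7 with a bond order of 2.18 and C4-C9 with a bond order of 2.48. On the sulfur atom, the path shows S1 with a charge of -0.11 e at the reactant end of the path and then S1 with a charge of 0.08 e at the transition state. As percentages, C8-C4 has made 17% of its change in bond order, and S1-C9 has made 27% of its change in bond order. By this measure S1-C9 is ahead of C8-C4, contrary to the forecaster's guess of slow progress at the sulfur end. On average the two forming bonds stand at 22% of their change in bond order.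

The blind forecast that the transition state would be early holds: the saddle point is early.

On to the energies. The level is ωB97M-V/def2-TZVP//B3LYP-D3(BJ)/def2-SVP in the gas phase, the energies are given in electronic energy and a barrier is counted from the complex of the two partners, unless something else is named. The whole step ends with a reaction energy that comes to -76.8 kcal/mol between the minima at the two ends of the path, in electronic energy at ωB97M-V/def2-TZVP//B3LYP-D3(BJ)/def2-SVP in the gas phase.

What does it cost to reach the saddle point? Each partner pays for its distortion: the electronic distortion energy of partner B at B3LYP-D3(BJ)/def2-SVP in the gas phase, 10.7 kcal/mol, is smaller than that of partner A, 14.8 kcal/mol. What the pair gets back is an electronic interaction energy of -19.1 kcal/mol between the two distorted partners at the transition state at B3LYP-D3(BJ)/def2-SVP in the gas phase.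

Then the climb itself, which I want to keep in mind level by level: the barrier in electronic energy above the complex of the two partners in the gas phase, always with the saddle point and the minima on both sides as optimised at B3LYP-D3(BJ)/def2-SVP, comes to 16.3 kcal/mol at B3LYP-D3(BJ)/def2-SVP, 19.1 kcal/mol at B3LYP/6-31G(d), 19.8 kcal/mol at M06-2X/6-31G(d), 20.4 kcal/mol at ωB97X-D/def2-TZVP and 18.4 kcal/mol at ωB97M-V/def2-TZVP.

The blind forecast of 14.0 kcal/mol for the barrier in electronic energy above the complex of the two partners at ωB97M-V/def2-TZVP//B3LYP-D3(BJ)/def2-SVP in the gas phase came out 4.4 kcal/mol too low.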